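How much does the barrier of a step like this depend on the kind of calculation, and what do I allow for on the next one?

Start from the drawing, `C[O:5][CH2:3]C.[H]/[N:4]=[CH:9]/C(C)C>>CC(C)[CH:9]([NH:4][CH2:3]C)[O:5]C`: in the ether, O5 sits between a methyl group and the methylene carbon C3 of an ethyl group, while in the imine N4 carries one hydrogen and C9 carries one hydrogen and an isopropyl group. In this step, as in every member of its class, a carbon-nitrogen bond forms, a carbon-oxygen bond forms, a carbon-oxygen bond breaks and a carbon-nitrogen double bond becomes a single bond; the members are steps that start from two molecules, all from a public data set and recomputed here. Membership goes by the changing bonds and by which of them share an atom, not by what else the molecules bear; the largest member has 10 non-hydrogen atoms.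

Now follow the bonds of this step. N4-C3 forms and C3-O5 breaks, which hands the ethyl group from oxygen to nitrogen. C9-O5 forms and C9-N4 drops to a single bond, which hands O5, with its methyl group, to the former imine carbon. At the saddle point, C3, N4, C9 and O5 form a ring of four atoms. New in the product are a methoxy group on C9, which now bears nitrogen and oxygen on one carbon, and an ethyl group on N4, which now bears one hydrogen and two carbons.

Gas phase, electronic energies, barriers from the separated molecules; the geometries come from B3LYP-D3(BJ)/def2-SVP. From M06-2X/def2-TZVP to ωB97M-V/def2-TZVP this step's barrier goes from 77.6 kcal/mol to 74.5 kcal/mol: by -3.1 kcal/mol. Eight of ten of the 70 steps of its class computed alike show a move between -3.7 kcal/mol and -1.7 kcal/mol, with a median of -2.6 kcal/mol: this step lies inside that span. The barrier at ωB97M-V/def2-TZVP of a next step computed alike is estimated by its barrier at M06-2X/def2-TZVP with the class's median added, give or take 1.1 kcal/mol: it held in eight of ten or more of these steps. Taken as it is, this step's barrier at M06-2X/def2-TZVP misses the one at ωB97M-V/def2-TZVP by 3.1 kcal/mol; the class's median added gives a sum of 75.0 kcal/mol, 0.5 kcal/mol away: within the allowance. This step belongs to the 70 steps counted.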